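`[BH3-:4][NH3+:6].FC(F)[C:5](C1OCCO1)=[O:7]>>[BH2:4][NH2:6].FC(F)[C@H:5](C1OCCO1)[OH:7]` is the 1,3-dioxolan-2-yl member and `[BH3-:4][NH3+:6].FC(F)[C:5](c1ccccc1Cl)=[O:7]>>[BH2:4][NH2:6].FC(F)[C@H:5](c1ccccc1Cl)[OH:7]` the 2-chlorophenyl member. Taken from left to right as drawn, the one reaction is a transfer of two hydrogens from an amine borane to a carbonyl group and so is the other.

The single change between the two structures is the group on C5: a 1,3-dioxolan-2-yl group in the one member, a 2-chlorophenyl group in the other. On the left-hand side of each reaction stand an amine borane, in which B4 carries three hydrogens and a negative formal charge and N6 three hydrogens and a positive one, and a ketone, in which C5 bears the changed group and a difluoromethyl group and is double-bonded to O7. On the right-hand side stand an aminoborane, in which B4 and N6 each carry two hydrogens and no formal charge, and an alcohol. H6-O7 forms and H4-C5 forms; H6-N6 breaks and B4-H4 breaks; C5-O7 drops to a single bond. On each side the changed group stands directly on C5, an atom whose bonds change. In the 1,3-dioxolan-2-yl group the ring carbon bonded to C5 lies between the two ring oxygens; in the 2-chlorophenyl group the chlorine stands on the ring carbon next to the one bonded to C5.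

The four numbers rest on the structures optimised in the gas phase; right-hand side less left-hand side, taken between the separate, relaxed molecules of the two sides: that is either member's reaction energy; the four reaction energies are electronic energies, computed at B3LYP-D3(BJ)/def2-SVP; reaction energies are ranked with their signs, the more negative being the lower, and not ranked at 1.0 kcal/mol or less apart. The 1,3-dioxolan-2-yl member has a reaction energy of -31.6 kcal/mol in the gas phase, the 2-chlorophenyl member one of -27.6 kcal/mol, so that the 1,3-dioxolan-2-yl member lies 4.0 kcal/mol lower. In a conductor-like polarizable continuum model of acetonitrile the reaction energy of the 1,3-dioxolan-2-yl member is -19.9 kcal/mol and that of the 2-chlorophenyl member -16.8 kcal/mol; the 1,3-dioxolan-2-yl member's reaction energy is the lower of the two, by 3.1 kcal/mol. On paper, the 2-chlorophenyl member's reaction forwards and the 1,3-dioxolan-2-yl member's backwards add up to an exchange, whose energy is the 2-chlorophenyl member's reaction energy less the 1,3-dioxolan-2-yl member's. The step from the gas phase to the conductor-like model of acetonitrile changes the reaction energy of the 1,3-dioxolan-2-yl member by +11.7 kcal/mol and that of the 2-chlorophenyl member by +10.8 kcal/mol; with its sign, the difference is +4.0 kcal/mol before and +3.1 kcal/mol after the change, 0.9 kcal/mol apart. From 249 reactions of this class 271 pairs were formed and counted: by size, reaction energies shift by 10.4 kcal/mol in the median and differences change by 0.6 kcal/mol; eight in ten differences change by no more than 1.3 kcal/mol; a lower member is named in the gas phase in 198 pairs; in the conductor-like model of acetonitrile that member stays lower in 183, gives way in 1, and the call is too close in 14; this pair is part of that count. On a further pair from this class, the difference in the conductor-like model of acetonitrile can be put equal to the one in the gas phase, a rule that is off by 1.3 kcal/mol or less eight times out of ten; of the 198 ranked pairs the ranking survives in 183; for a single reaction energy the median shift is 10.4 kcal/mol, two times the difference's 0.6 kcal/mol or more; what is measured is the change of medium, not the error of the continuum model. The rule, applied to this pair, misses by 0.9 kcal/mol, within the 1.3 kcal/mol allowed; in the gas phase as in the conductor-like model of acetonitrile, the lower reaction energy belongs to the 1,3-dioxolan-2-yl member.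

How often such an estimate holds was counted on some computed cases of the class; for further cases it may hold less often.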